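`C[SiH:1](C)[CH2:9][C:2](c1ccc([N+](=O)[O-])cc1)=[O:6]`

Start with two bonds, Si1-O6 and Si1-C9: which of them has to be made and which has to be broken in `C[SiH:1](C)[CH2:9][C:2](c1ccc([N+](=O)[O-])cc1)=[O:6]>>C[SiH:1](C)[O:6][C:2](c1ccc([N+](=O)[O-])cc1)=[CH2:9]`? As drawn, from left to right, this step is a 1,3-shift of a silyl group from carbon to oxygen. Take the left side, `C[SiH:1](C)[CH2:9][C:2](=[O:6])c1ccc([N+](=O)[O-])cc1`. What is this molecule? You have a ketone here: C2 carries a double bond to O6, and it has single bonds to C9 and to a benzene ring. That ring bears a nitro group at the position opposite C2. As drawn, the nitrogen of that group has a formal positive charge and one of its oxygens has a formal negative charge. C9 is a methylene carbon with two hydrogens, and its fourth bond joins it to Si1. And what sits at Si1? Two methyl groups and one hydrogen, a dimethylsilyl group. Now the right side, `[CH2:9]=[C:2]([O:6][SiH:1](C)C)c1ccc([N+](=O)[O-])cc1`. What do you see there? This molecule is a silyl enol ether. What is new on this side? Si1-O6 forms, and Si1-C9 is lost. What of the two bonds between those atoms? C9-C2 rises to a double bond, and C2-O6 drops to a single bond. At C2, the double bond has a new partner: C9 in place of O6. O6 now has two neighbours, C2 and Si1. C9 has no silicon neighbour on this side, and it stands as a methylene end. One set of geometries, optimised at B3LYP-D3(BJ)/def2-SVP, serves both levels; all energies are electronic energies in the gas phase; each reaction energy is taken between the reactant and the product, each at its lowest located minimum. For this step the calculation gives a reaction energy of -8.1 kcal/mol at B3LYP-D3(BJ)/def2-SVP and of -10.4 kcal/mol at B3LYP-D3(BJ)/def2-TZVP: the reaction energy shifts by -2.3 kcal/mol. Within the class, over 203 counted steps, the same change of level shifts the reaction energy by -2.5 kcal/mol in the median, by -3.3 kcal/mol to -1.8 kcal/mol in eight of ten; among those counted, this step lies inside that span. For a further step in this class, the reaction energy at B3LYP-D3(BJ)/def2-TZVP is estimated as the one at B3LYP-D3(BJ)/def2-SVP less 2.5 kcal/mol, with a margin of 0.8 kcal/mol (how far that span reaches from its median); the margin is on the shift between the two levels alone, not on how accurate either level is. This step by the rule: -8.1 kcal/mol less 2.5 kcal/mol comes to -10.6 kcal/mol, against -10.4 kcal/mol at B3LYP-D3(BJ)/def2-TZVP, 0.2 kcal/mol away, inside the margin.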